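`COC(=O)C[C:7]#[N+:5][S-:8].c1cc([CH:3]=[CH2:9])cs1`

Read from the structures, C7 carries a methylene group that leads on to a methyl ester, and C3 carries a thiophene ring: `COC(=O)C[C:7]#[N+:5][S-:8].c1cc([CH:3]=[CH2:9])cs1>>COC(=O)C[C:7]1=[N:5][S:8][CH2:9][C@H:3]1c1ccsc1`. The step drawn here, read from left to right, is a 1,3-dipolar cycloaddition of a nitrile sulfide to an alkene. Two molecules stand on the left. The first, `COC(=O)C[C:7]#[N+:5][S-:8]`, is an open chain in which C7 is triple-bonded to N5 and N5 is bonded to a terminal sulfur, S8; the drawing places a formal positive charge on N5 and a formal negative charge on S8. The second, `[CH2:9]=[CH:3]c1ccsc1`, is a thiophene with a vinyl group, in which C3 bears one hydrogen and C9 is the methylene end. One molecule stands on the right, `COC(=O)C[C:7]1=[N:5][S:8][CH2:9][C@H:3]1c1ccsc1`, which contains a new five-membered ring and carries no formal charges. The atoms of that ring run C7, N5, S8, C9, C3. Two bonds are new: C7-C3 forms between the carbon of the nitrile sulfide and the alkene carbon bearing the thiophene ring, and S8-C9 forms between the terminal sulfur and the methylene end. C3-C9 drops to a single bond, and C7-N5, drawn triple on the left, stands as a double bond on the right. Every atom of both reactants stands in the product, and no pair of bonded atoms is parted. In the product, C3 bears four different groups, namely hydrogen, the thiophene ring, C7 and C9, and it is drawn with one defined configuration. The energies are electronic, in the gas phase; by reaction energy is meant the difference between the separate, relaxed molecules of the two sides; the two levels differ in how the energy is computed, not in the structures: the geometries are those of B3LYP-D3(BJ)/def2-SVP. This step's reaction energy is -33.3 kcal/mol at B3LYP/def2-SVP and -46.7 kcal/mol at B3LYP-D3(BJ)/def2-SVP; that is a shift of -13.4 kcal/mol. Over 792 counted steps of this class, the shift has a median of -10.1 kcal/mol, eight of ten from -11.9 kcal/mol to -8.1 kcal/mol; this step is among those counted and lies under that span. With a further step of this class in hand, its reaction energy at B3LYP/def2-SVP less 10.1 kcal/mol stands for the one at B3LYP-D3(BJ)/def2-SVP, give or take 2.0 kcal/mol, as far as that span reaches from the median; that margin is on the change of level alone. For this step the rule yields -33.3 kcal/mol less 10.1 kcal/mol, that is -43.4 kcal/mol, where B3LYP-D3(BJ)/def2-SVP gives -46.7 kcal/mol, a gap of 3.3 kcal/mol, outside the margin. B3LYP-D3(BJ)/def2-SVP puts this step's reaction energy too high: on the same geometries ωB97M-V/def2-TZVP gives -53.8 kcal/mol.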